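What lay before the forecaster was a pair of drawn structures, the list of bonds that change, and the level and medium of the calculation; no energy, length or bond order from that calculation was available to it. The reaction is `C=CC[N+:6](=[CH2:1])[O-:9].CC(=O)O[CH:5]=[CH2:2]>>C=CC[N:6]1[CH2:1][C@@H:5](OC(C)=O)[CH2:2][O:9]1`, and partner A is `C=CC[N+:6](=[CH2:1])[O-:9]`, which bears C1, N6 and O9, and partner B is `[CH2:2]=[CH:5]OC(C)=O`, which bears C2 and C5. As drawn, C1-C5 forms and O9-C2 forms, and a five-membered ring holding nitrogen and oxygen side by side results. C5 carries the acetoxy group, and in the product it stands between C1 and C2. C2 is a methylene end, and so is C1. The allyl group on N6 is drawn unchanged on both sides.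

The forecaster reasoned that the unsubstituted C1 end would make the dipole small and reactive. It thought that the allyl group on nitrogen would leave it with ordinary reactivity, and it judged the alkene partner to be only mildly activated. The forecaster noted that the acetoxy-bearing carbon ends up away from the ring oxygen, and it expected this orientation to raise the barrier somewhat. With the cost of bringing two molecules together in the gas phase included, a free-energy barrier typical of cycloadditions of this family was expected. On the geometry, the forecaster argued that the carbon-carbon contact should be the tighter of the two, because it pictured C5 as leaning electrophilic. The oxygen-carbon contact was expected to remain distinctly longer. The forecaster concluded that the saddle point should be called central, since it pictured both contacts as still stretched but accompanied by charge transfer.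

Geometry comes before energy. In the calculation the five reacting atoms form a ring at an endo saddle point, the path runs in one stage, and the optimised structure has a single imaginary frequency of 441i cm-1. The carbon-carbon contact appears there as C1-C5 measuring 2.12 Å at the transition state. For this distance, the forecast of 2.15 Å for C1-C5 came out 0.03 Å too long, which counts as a hit. The second contact is O9-C2 measuring 2.12 Å. The forecast of 2.35 Å for O9-C2 came out 0.23 Å too long.

The height of the saddle point needs a convention, stated once: energies are given in free energy (harmonic, 1 atm) at ωB97M-V/def2-TZVP//B3LYP-D3(BJ)/def2-SVP in the gas phase, unless something else is named, and a barrier is counted from the separated molecules. An activation analysis of the electronic energy finds 15.5 kcal/mol of electronic energy to distort partner A into its transition-state shape at B3LYP-D3(BJ)/def2-SVP in the gas phase. The other molecule requires 10.2 kcal/mol of electronic energy to distort partner B into its transition-state shape at B3LYP-D3(BJ)/def2-SVP in the gas phase. Set against these costs is an electronic interaction energy of -19.2 kcal/mol between the two distorted partners at the transition state at B3LYP-D3(BJ)/def2-SVP in the gas phase. For the climb to the saddle point the computation yields a barrier in free energy (harmonic, 1 atm) above the separated molecules at ωB97M-V/def2-TZVP//B3LYP-D3(BJ)/def2-SVP in the gas phase that comes to 27.2 kcal/mol. Regarding that height, the blind forecast of 24.0 kcal/mol for the barrier in free energy (harmonic, 1 atm) above the separated molecules at ωB97M-V/def2-TZVP//B3LYP-D3(BJ)/def2-SVP in the gas phase came out 3.2 kcal/mol too low. The ring closure ends with a reaction energy of -17.7 kcal/mol in free energy (harmonic, 1 atm) between the separate, relaxed molecules of the two sides at ωB97M-V/def2-TZVP//B3LYP-D3(BJ)/def2-SVP in the gas phase.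

There remains the question of where along the bond changes the saddle point lies. In what follows, charges are IAO charges and bond orders are Wiberg bond orders in the IAO basis, at B3LYP-D3(BJ)/def2-SVP. By that analysis C1-C5 has made 41% of its change in bond order at the transition state, and O9-C2 has made 37% of its change in bond order. Over both contacts, the two forming bonds have made 39% of their change in bond order on average. As to the character of the saddle point, the blind forecast that the transition state would be central does not hold: the transition state is early.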